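What is actually on the page? The step as drawn is `CC(=O)[CH:6]=[N+:7]=[N-:5].C[C:3](C)=[N:9]C1CC1>>CC(=O)[C@H:6]1[N:7]=[N:5][N:9](C2CC2)[C:3]1(C)C`. Read the substituents before anything else. C6 carries one hydrogen and a carbonyl group with a methyl group on it. Its neighbour N7 links it to the terminal N5. In the second molecule, C3 carries two methyl groups and no hydrogen, and N9 carries a three-membered carbon ring. The step drawn here, read from left to right, is a 1,3-dipolar cycloaddition of a diazo compound to an imine.

Which bonds have to change? Two bonds have to form: C6-C3 and N5-N9. C6-N7 drops to a single bond, and C3-N9 drops to a single bond. At the saddle point the reacting atoms form a ring of five atoms, and the carbonyl group on C6 is s-trans, its oxygen on the side of its bond to C6 away from the double bond C6-N7.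

What has to be known before a barrier can be quoted? The level at which the structures were found, to begin with. The saddle point and the minima on both sides were optimised at B3LYP-D3(BJ)/def2-SVP, and every other level here is a single point on those same structures. The level is B3LYP-D3(BJ)/def2-SVP in the gas phase, the energies are given in electronic energy and a barrier is counted from the separated molecules, unless something else is named.

A barrier is a number at one level, and a sceptic asks what it reads at another. What does a change of basis set alone do to it? What does a change of functional and basis set at once do to it?

Take the change of basis set alone: going from B3LYP-D3(BJ)/def2-SVP to B3LYP-D3(BJ)/def2-TZVP//B3LYP-D3(BJ)/def2-SVP, in electronic energy in the gas phase, raises the barrier, counted from the separated molecules, by 3.7 kcal/mol. Next comes the level whose functional and basis set are both another: going from B3LYP-D3(BJ)/def2-SVP to M06-2X/6-311+G(d,p)//B3LYP-D3(BJ)/def2-SVP, in electronic energy in the gas phase, raises the barrier, counted from the separated molecules, by 3.0 kcal/mol.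

Those are differences between levels. Where does the barrier stand at each of them? Level after level on the same structures (the saddle point and the minima on both sides, from B3LYP-D3(BJ)/def2-SVP), the barrier in electronic energy above the separated molecules in the gas phase reads 21.9 kcal/mol at B3LYP-D3(BJ)/def2-SVP, 25.6 kcal/mol at B3LYP-D3(BJ)/def2-TZVP and 24.9 kcal/mol at M06-2X/6-311+G(d,p).

A barrier leaves one question open: where do the two ends of the step lie relative to each other, at each of the same levels?

For the step as drawn, the calculation yields a reaction energy of -17.5 kcal/mol at B3LYP-D3(BJ)/def2-SVP in the gas phase, in electronic energy, between the separate, relaxed molecules of the two sides. The first single point brings a reaction energy of -9.9 kcal/mol at B3LYP-D3(BJ)/def2-TZVP//B3LYP-D3(BJ)/def2-SVP in the gas phase, in electronic energy, between the separate, relaxed molecules of the two sides. The second single point brings a reaction energy of -20.3 kcal/mol at M06-2X/6-311+G(d,p)//B3LYP-D3(BJ)/def2-SVP in the gas phase, in electronic energy, between the separate, relaxed molecules of the two sides.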